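I start where the forecaster started. It could see the structures, the bonds that change, the level and the medium. It could see no number from the calculation. Here is the drawing: `C/[CH:3]=[CH:9]/[CH:8]=[CH:2]/Cl.N#Cc1cccc([CH:1]=[O:6])c1>>C[C@@H:3]1[CH:9]=[CH:8][C@H:2](Cl)[C@@H:1](c2cccc(C#N)c2)[O:6]1`. As drawn, from left to right, this step is a hetero-Diels-Alder reaction of a diene with a heterodienophile. Partner A is `C/[CH:3]=[CH:9]/[CH:8]=[CH:2]/Cl`, which bears C2, C3, C8 and C9, and partner B is `N#Cc1cccc([CH:1]=[O:6])c1`, which bears C1 and O6.

I read the labels. C2 carries the chlorine. C3 carries the methyl group. C1 is the aldehyde carbon, and it bears the ring with the cyano group. O6 is the aldehyde oxygen. Two bonds form: C2-C1 and C3-O6. A six-membered ring closes, with O6 in it. C8-C9 rises to a double bond. C2-C8 and C9-C3 drop to single bonds. C1-O6 drops to a single bond.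

Now the forecaster's reasoning. The forecaster reasoned that the cyano group would make C1 strongly electrophilic. It thought O6 a reluctant electrophile. The forecaster expected the diene terminus C2 to attack C1 as the main interaction. It expected a short C2-C1 distance at the transition state. It expected C3-O6 to stay longer than C2-C1 at that point. It reasoned that the methyl group on C3 would add some reluctance at that contact.

The barrier came next. The forecaster reasoned that a strong carbon-oxygen double bond would make the aldehyde a poor partner. It expected the cyano group to lower the barrier somewhat. It expected the substituents at both diene termini to raise it slightly. The forecaster pictured partly formed bonds at the saddle point. It concluded that the transition state would be central.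

I make no guess of my own. I go to the calculation and take the forming bonds one at a time.

I begin with the carbon-carbon contact. The optimised structure has a C2-C1 distance of 2.14 Å at the transition state. The forecast of 2.05 Å for C2-C1 is 0.09 Å shorter than the calculated value and counts as a hit.

Now the carbon-oxygen contact. In the same structure I find a C3-O6 distance of 1.93 Å. The forecast of 2.35 Å for C3-O6 is 0.42 Å longer than the calculated value. The guess that C3-O6 would stay longer than C2-C1 does not hold: C3-O6 is the shorter of the two.

I need a yardstick for those two distances. For scale, the product has a C2-C1 distance of 1.54 Å at the product end of the path and a C3-O6 distance of 1.42 Å.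

Distances alone stop here, and I move to electron counts. Charges are IAO charges and bond orders are Wiberg bond orders in the IAO basis, at B3LYP-D3(BJ)/def2-SVP. I compare the forming bonds on that measure. The bond order of C2-C1 at the transition state, 0.42, and that of C3-O6, 0.41, are about the same. I want the share of each change as well. C2-C1 stands at 44% of its change in bond order at the transition state, and C3-O6 stands at 43% of its change in bond order. The two forming bonds have made 44% of their change in bond order on average. For the balance of the pair, the structure shows a synchronicity of 1.00 at the transition state. Side by side, at the transition state, C2-C1 and C3-O6 are about equally far along.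

Where does the saddle point sit on the path? The blind forecast that the transition state would be central holds: the saddle point is central. The path runs in one stage.

I check the old framework next. Along the diene chain, the saddle point has a bond order of 1.48 for C8-C9 at the transition state, a bond order of 1.37 for C2-C8 and a bond order of 1.35 for C9-C3. The aldehyde bond stands with a bond order of 1.40 for C1-O6.

Charges come next, and I set each atom's two ends side by side. The pair for C3 is -0.10 e on C3 at the reactant end of the path and 0.06 e on C3 at the transition state. The pair for O6 is -0.38 e on O6 at the reactant end of the path and -0.44 e on O6 at the transition state.

What about the frontier orbitals of the two partners? The gap from the HOMO of partner B to the LUMO of partner A at B3LYP-D3(BJ)/def2-SVP, 6.6 eV, is larger than the gap from the HOMO of partner A to the LUMO of partner B at B3LYP-D3(BJ)/def2-SVP, 3.7 eV.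

Only the energies remain. Unless something else is named, barriers are counted from the separated molecules and given in enthalpy, in the gas phase, at ωB97M-V/def2-TZVP//B3LYP-D3(BJ)/def2-SVP. The transition state computed for this step is the exo one; the endo one lies lower in energy. Between the two sides of the drawing stands a reaction energy of -22.4 kcal/mol between the separate, relaxed molecules of the two sides, in enthalpy at ωB97M-V/def2-TZVP//B3LYP-D3(BJ)/def2-SVP in the gas phase. For the climb itself, the calculation arrives at a 23.6 kcal/mol barrier above the separated molecules, in enthalpy at ωB97M-V/def2-TZVP//B3LYP-D3(BJ)/def2-SVP in the gas phase. The blind forecast of 28.0 kcal/mol for the barrier in enthalpy above the separated molecules at ωB97M-V/def2-TZVP//B3LYP-D3(BJ)/def2-SVP in the gas phase lies 4.4 kcal/mol over the calculated value.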